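Look at the two molecules on the board for a moment. One is `Br[C:4]#[N+:8][O-:2]`: a bromine sits on C4, C4 is joined to N8, and N8 carries O2. The other is `C[C:6](c1cc(F)cc(F)c1)=[CH2:7]`: C6 bears a methyl group and a difluorophenyl ring, and C7 at the far end of the double bond is a plain methylene end.

What can these two do with each other? Each offers two ends, C4 and O2 on one side, C6 and C7 on the other, and you can join them in two ways. One path goes by the name substituted carbon at oxygen, and you see it in `Br[C:4]#[N+:8][O-:2].C[C:6](c1cc(F)cc(F)c1)=[CH2:7]>>C[C@@:6]1(c2cc(F)cc(F)c2)[O:2][N:8]=[C:4](Br)[CH2:7]1`. There C4-C7 and O2-C6 are the new bonds, and the product is `C[C@]1(c2cc(F)cc(F)c2)CC(Br)=NO1`. Its rival goes by the name substituted carbon at carbon, drawn as `Br[C:4]#[N+:8][O-:2].C[C:6](c1cc(F)cc(F)c1)=[CH2:7]>>C[C@@:6]1(c2cc(F)cc(F)c2)[C:4](Br)=[N:8][O:2][CH2:7]1`. There C4-C6 and O2-C7 are the new bonds, and the product is `C[C@]1(c2cc(F)cc(F)c2)CON=C1Br`.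

Compare the drawings. Each product holds a five-membered ring, and the bromine stays on C4 in both. On either path C6-C7 drops to a single bond, and C4-N8 drops from a triple to a double bond. So where do the paths part? In one product O2 sits on C6, beside the methyl group and the ring. In the other product O2 sits on C7, and C4 with its bromine sits on C6.

What would you guess from the drawing alone? The forecaster reasoned that the bromine-bearing C4 should stay apart from the methyl group and the ring on C6. It argued that the bare oxygen end would suit C6 instead. It thought that the bromine would make the molecule with C4 electron-poor. The forecaster expected that the occupied orbital of the alkene would be polarised toward C7. The forecaster expected that the empty orbital of the other molecule would be largest on C4. Matching those two would again join C4 to C7. The forecaster expected that the substituted carbon at oxygen path would have the lower barrier by a clear margin.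

Now the energies: here the level is ωB97M-V/def2-TZVP//B3LYP-D3(BJ)/def2-SVP in the gas phase, energies are told in electronic energy and a barrier is measured from the separated molecules, save where something else is named. The blind forecast that the substituted carbon at oxygen path would have the lower barrier holds: the barrier in electronic energy above the separated molecules at ωB97M-V/def2-TZVP//B3LYP-D3(BJ)/def2-SVP in the gas phase on the substituted carbon at carbon path, 10.6 kcal/mol, is higher than that on the substituted carbon at oxygen path, 8.8 kcal/mol. On the size of the gap, the blind forecast of 3.0 kcal/mol for the gap by which the substituted carbon at oxygen path would lie below the other, both barriers taken in electronic energy above the separated molecules at ωB97M-V/def2-TZVP//B3LYP-D3(BJ)/def2-SVP in the gas phase, came out 1.2 kcal/mol too large, which counts as a hit. As a plain difference, the barrier in electronic energy above the separated molecules at ωB97M-V/def2-TZVP//B3LYP-D3(BJ)/def2-SVP in the gas phase of the substituted carbon at carbon path lies 1.8 kcal/mol above that of the substituted carbon at oxygen path. The substituted carbon at oxygen path is favoured over the substituted carbon at carbon path, of the paths computed.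

What do the two transition states look like? At each of them the reacting atoms form a ring of five atoms. A word on the yardstick for what comes next: bond orders are Wiberg bond orders in the IAO basis, at B3LYP-D3(BJ)/def2-SVP. How far have the new bonds come on the substituted carbon at oxygen path? C4-C7 has made 26% of its change in bond order at the transition state of the substituted carbon at oxygen path, and O2-C6 has made 15% of its change in bond order. Now cross over to the rival path and ask about C4-C6 and O2-C7. C4-C6 has made 26% of its change in bond order at the transition state of the substituted carbon at carbon path, and O2-C7 has made 26% of its change in bond order.

Where does that place the saddle points along their paths? The transition state is early in both paths. Put the two paths side by side and you get this: the mean share of their change in bond order that the two forming bonds have made at the transition state of the substituted carbon at carbon path, 26%, is larger than that at the transition state of the substituted carbon at oxygen path, 20%. And how evenly do the two new bonds move on each path? The synchronicity at the transition state of the substituted carbon at carbon path, 0.99, is larger than that at the transition state of the substituted carbon at oxygen path, 0.73.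

Now look past the saddle points to the two products. The reaction energy in electronic energy between the separate, relaxed molecules of the two sides at ωB97M-V/def2-TZVP//B3LYP-D3(BJ)/def2-SVP in the gas phase on the substituted carbon at carbon path, -54.7 kcal/mol, is higher than that on the substituted carbon at oxygen path, -58.9 kcal/mol. One last pair of barriers remains for you to compare: the barrier in electronic energy above the separated molecules at B3LYP-D3(BJ)/def2-SVP in the gas phase on the substituted carbon at carbon path, 5.8 kcal/mol, is higher than that on the substituted carbon at oxygen path, 3.3 kcal/mol.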